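Which ways can this diene and this dienophile join, and how high is the barrier on each?

Let us begin with what the drawing shows. The diene is `Br/[CH:1]=[CH:9]/[CH:6]=[CH2:8]`: a chain of four carbons, C1, C9, C6 and C8, with a bromine on C1 and a bare methylene end at C8. The dienophile is `C[C:2](C=O)=[CH2:4]`: its C2 carries a methyl group and a formyl group, and the carbon double-bonded to it, C4, is a methylene end. So each molecule has one substituted end and one bare end, and the two can meet in two orientations.

In the ortho orientation C8 bonds to C4 and C1 bonds to C2, as in `Br/[CH:1]=[CH:9]/[CH:6]=[CH2:8].C[C:2](C=O)=[CH2:4]>>C[C@:2]1(C=O)[C@@H:1](Br)[CH:9]=[CH:6][CH2:8][CH2:4]1`. The carbon with the bromine ends up bonded to the carbon with the methyl and formyl groups, in the product `C[C@@:2]1(C=O)[CH2:4][CH2:8][CH:6]=[CH:9][C@@H:1]1Br`. In the meta orientation C8 bonds to C2 and C1 bonds to C4, as in `Br/[CH:1]=[CH:9]/[CH:6]=[CH2:8].C[C:2](C=O)=[CH2:4]>>C[C@@:2]1(C=O)[CH2:8][CH:6]=[CH:9][C@H:1](Br)[CH2:4]1`, and in `C[C@@:2]1(C=O)[CH2:8][CH:6]=[CH:9][C@H:1](Br)[CH2:4]1` the methylene carbon C4 lies between those two substituted ring carbons. On the ortho drawing, two new bonds form, C6-C9 rises to a double bond, and C8-C6, C9-C1 and C4-C2 each drop to a single bond. Each orientation also comes in two shapes, endo and exo, named for the formyl group: endo has it pointing towards the diene's two inner carbons, exo away from them. That makes four paths: endo ortho, exo ortho, endo meta and exo meta. In all four, the reacting atoms form a ring of six atoms.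

The forecaster reasoned that the bromine on C1 would push electron density towards C8. The forecaster reasoned that the formyl group would pull density away from C4. The forecaster expected that C8 with C4 would be the best electronic match, and it expected that ortho would come in below meta. The forecaster judged that the gain from an endo formyl group would be small here. The forecaster expected that exo would lie below endo in each orientation.

For the energies, the level is ωB97M-V/def2-TZVP//B3LYP-D3(BJ)/def2-SVP in the gas phase, the energies are given in electronic energy and a barrier is counted from the separated molecules, unless something else is named. The blind forecast that the barriers would rise in the order the exo ortho path, the exo meta path, the endo ortho path and the endo meta path does not hold: in rising order of the barrier in electronic energy above the separated molecules at ωB97M-V/def2-TZVP//B3LYP-D3(BJ)/def2-SVP in the gas phase: the endo ortho path, 18.5 kcal/mol, and the exo ortho path, 19.1 kcal/mol, about the same; the endo meta path, 20.4 kcal/mol, and the exo meta path, 20.6 kcal/mol, about the same.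

Look closer at the ortho pair. The barrier in electronic energy above the separated molecules at ωB97M-V/def2-TZVP//B3LYP-D3(BJ)/def2-SVP in the gas phase of the endo ortho path and that of the exo ortho path lie 0.6 kcal/mol apart, which counts as about the same. The endo ortho path and the exo ortho path lie too close to name a winner. The meta paths come next: the barrier in electronic energy above the separated molecules at ωB97M-V/def2-TZVP//B3LYP-D3(BJ)/def2-SVP in the gas phase of the endo meta path lies 1.9 kcal/mol above that of the endo ortho path, and the barrier in electronic energy above the separated molecules at ωB97M-V/def2-TZVP//B3LYP-D3(BJ)/def2-SVP in the gas phase of the exo meta path lies 2.1 kcal/mol above that of the endo ortho path. Across all four paths the calculation has a range of 2.1 kcal/mol between the lowest and the highest value of the barrier in electronic energy above the separated molecules at ωB97M-V/def2-TZVP//B3LYP-D3(BJ)/def2-SVP in the gas phase in the series.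

How far have the new bonds come at each saddle point? Bond orders are Wiberg bond orders in the IAO basis, at B3LYP-D3(BJ)/def2-SVP. The transition state is early in all four paths.

Begin with the two bonds of the endo ortho path: C8-C4 has made 48% of its change in bond order at the transition state of the endo ortho path, and C1-C2 has made 16% of its change in bond order. At the transition state of the endo ortho path, C8-C4 is further along than C1-C2. For the two bonds as a couple, the two forming bonds have made 32% of their change in bond order on average at the transition state of the endo ortho path.

Now the exo ortho path: C8-C4 has made 48% of its change in bond order at the transition state of the exo ortho path, and C1-C2 has made 19% of its change in bond order. Here too, C8-C4 is further along than C1-C2 at the transition state of the exo ortho path. Taking the couple again, the two forming bonds have made 33% of their change in bond order on average at the transition state of the exo ortho path.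

On the meta side the bonds to watch are C8-C2 and C1-C4. For the endo shape, C8-C2 has made 24% of its change in bond order at the transition state of the endo meta path, and C1-C4 has made 44% of its change in bond order. Comparing the two, at the transition state of the endo meta path, C1-C4 is further along than C8-C2. For the exo shape, C8-C2 has made 25% of its change in bond order at the transition state of the exo meta path, and C1-C4 has made 44% of its change in bond order. Once again, at the transition state of the exo meta path, C1-C4 is further along than C8-C2.

Set the four saddle points side by side, and in rising order of the synchronicity at the transition state: the endo ortho path, 0.51; the exo ortho path, 0.57; the endo meta path, 0.71, and the exo meta path, 0.73, about the same.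

The products come next, and in rising order of the reaction energy in electronic energy between the separate, relaxed molecules of the two sides at ωB97M-V/def2-TZVP//B3LYP-D3(BJ)/def2-SVP in the gas phase: the exo meta path, -45.1 kcal/mol, and the endo meta path, -44.7 kcal/mol, and the exo ortho path, -44.3 kcal/mol, and the endo ortho path, -44.2 kcal/mol, about the same.

For a second reading of the barriers, the ortho paths show a 10.6 kcal/mol barrier in electronic energy above the separated molecules at B3LYP-D3(BJ)/def2-SVP in the gas phase on the endo ortho path and an 11.1 kcal/mol barrier in electronic energy above the separated molecules at B3LYP-D3(BJ)/def2-SVP in the gas phase on the exo ortho path. The meta paths show a 13.6 kcal/mol barrier in electronic energy above the separated molecules at B3LYP-D3(BJ)/def2-SVP in the gas phase on the endo meta path and a 13.8 kcal/mol barrier in electronic energy above the separated molecules at B3LYP-D3(BJ)/def2-SVP in the gas phase on the exo meta path.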